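The forecaster thought of the six-membered ring before anything else. What has to be known is what that ring gives up, and the drawing settles that part. The step as drawn is `COC[C:1]1=[C:2](C)[CH2:5][S@@:7](=O)[O:8][CH2:3]1>>COC[C:1]([C:2](C)=[CH2:5])=[CH2:3].O=[S:7]=[O:8]`. As drawn, from left to right, this step is a retro-hetero-Diels-Alder loss of sulfur dioxide from a sultine to a diene.

Read the labels with care. The ring runs C1, C2, C5, S7, O8, C3 and back to C1. C1 carries the methoxymethyl group and C2 the methyl group, and these two ring carbons share the double bond. C5 and C3 are the methylene ends, C5 joined to sulfur and C3 to oxygen. S7 holds a second oxygen outside the ring. Two bonds break, C5-S7 and C3-O8. In the drawing C5-C2 and C1-C3 rise to double bonds, C2-C1 drops to a single bond, and O8-S7 rises to a double bond.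

What could anyone say from this alone? The forecaster reasoned that sulfur dioxide would leave as a closed-shell and very stable small molecule. It reasoned that the diene would gain full conjugation. The forecaster argued that both breaking bonds should be weak. It thought the ring would already be pre-organized for a pericyclic process. The forecaster concluded that the loss should be facile. It guessed a figure for the barrier on these grounds.

The forecaster expected the two bonds to stretch very unequally. It reasoned that the carbon-sulfur bond would start long and soft and would take the early stretching. The stiffer carbon-oxygen bond should lag behind. The forecaster guessed a distance for each, and it pictured sulfur leading. It concluded that such a barrier and a step close to thermoneutral should put the transition state at a central position, neither reactant-like nor product-like.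

Each of these claims needs testing. What kind of point lies between the two ends? The optimised saddle point has a single imaginary frequency of 365i cm-1. In the calculation the transition state is endo, its reacting atoms forming a ring of six atoms. Which bonds carry the motion across it? C5-S7 makes up 23% of the stretching of the two breaking bonds in the imaginary mode, and C3-O8 makes up 77% of the stretching of the two breaking bonds in the imaginary mode.

Next, each breaking bond by itself, beginning with the carbon-sulfur bond. The computed path runs from a C5-S7 distance of 1.84 Å at the reactant end of the path to a C5-S7 distance of 2.21 Å at the transition state. The forecast of 2.45 Å for C5-S7 proved 0.24 Å too long. Now the carbon-oxygen bond. Its stretch runs from a C3-O8 distance of 1.42 Å at the reactant end of the path to a C3-O8 distance of 1.97 Å at the transition state. The forecast of 2.05 Å for C3-O8 proved 0.08 Å too long, which counts as a hit.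

A distance leaves one thing open: how much bonding is left across it? Before any order can be quoted, its meaning has to be fixed. The bond orders are of Wiberg's kind, in the IAO basis and the charges are IAO charges, at B3LYP-D3(BJ)/def2-SVP. The breaking bonds carry a C5-S7 bond order of 0.46 at the transition state and a C3-O8 bond order of 0.40. What of the carbon skeleton? It shows a C5-C2 bond order of 1.32, a C1-C3 bond order of 1.41 and a C2-C1 bond order of 1.38. The ring sulfur-oxygen link stands at an O8-S7 bond order of 1.09.

Did charge move as well? That takes the same atom at both points of the path. The ring oxygen carries -0.56 e on O8 at the reactant end of the path and then -0.69 e on O8 at the transition state. The carbon across the breaking bond carries -0.05 e on C3 at the reactant end of the path and then -0.13 e on C3 at the transition state. The sulfur carries 1.25 e on S7 at the reactant end of the path and then 1.27 e on S7 at the transition state. Its carbon neighbour carries -0.40 e on C5 at the reactant end of the path and then -0.35 e on C5 at the transition state.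

How far along the way from one end to the other do these bonds stand? C5-S7 stands at 50% of its change in bond order, and C3-O8 stands at 59% of its change in bond order. The guess that the carbon-sulfur bond would lead does not hold: the carbon-oxygen bond is further along. The two breaking bonds have made 54% of their change in bond order on average. On the look of the transition state, the blind forecast that the transition state would be central holds: this is a central transition state.

One quantity remains, the height of the climb, and its footing has to be stated. The setting, unless another is named: electronic energy, ωB97M-V/def2-TZVP//B3LYP-D3(BJ)/def2-SVP, the gas phase, with a barrier measured from the minimum at the reactant end of the path. Is the answer tied to the medium? At B3LYP-D3(BJ)/def2-SVP, in electronic energy, a conductor-like polarizable continuum model of acetonitrile in place of the gas phase moves the barrier, counted from the reactant at its lowest located minimum, by 0.7 kcal/mol: the two values count as about the same. And the other medium tried: at B3LYP-D3(BJ)/def2-SVP, in electronic energy, the SMD (solvation model based on density) continuum model of toluene in place of the gas phase moves the barrier, counted from the reactant at its lowest located minimum, by 0.2 kcal/mol: the two values count as about the same. How firmly does the figure stand against a change of method? One set of structures, the saddle point and the minima on both sides as optimised at B3LYP-D3(BJ)/def2-SVP, gives a barrier in electronic energy above the minimum at the reactant end of the path in the gas phase of 18.3 kcal/mol at B3LYP-D3(BJ)/def2-SVP, 17.2 kcal/mol at B3LYP-D3(BJ)/6-31G(d), 23.5 kcal/mol at PBE0-D3(BJ)/def2-SVP, 19.5 kcal/mol at PBE0-D3(BJ)/def2-TZVP and 22.2 kcal/mol at ωB97M-V/def2-TZVP. The blind forecast of 20.0 kcal/mol for the barrier in electronic energy above the minimum at the reactant end of the path at ωB97M-V/def2-TZVP//B3LYP-D3(BJ)/def2-SVP in the gas phase proved 2.2 kcal/mol too low.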